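How high is the barrier of the step `COC(=O)[N:8]=[N+:1]=[N-:2].CCOC(=O)C[C:5]#[CH:9]>>CCOC(=O)C[c:5]1[n:2][n:1][n:8](C(=O)OC)[cH:9]1`, how long are its two forming bonds at the transition state, and where on the path does that transition state lie?

On seeing these structures the forecaster thought of the azide as a three-atom dipole and of the carbon-carbon triple bond as a two-atom dipolarophile. The step drawn here, read from left to right, is a 1,3-dipolar cycloaddition of an azide to an alkyne. Partner A is `COC(=O)[N:8]=[N+:1]=[N-:2]`, which bears N1, N2 and N8, and partner B is `[CH:9]#[C:5]CC(=O)OCC`, which bears C5 and C9. Two bonds form, N2-C5 and N8-C9. The product carries a five-membered ring of three nitrogen and two carbon atoms. N8 bears the carbamate group, C5 bears the ethyl ester side chain through a methylene group, and C9 keeps its hydrogen.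

The forecaster reasoned that the carbamate group would withdraw electron density from the azide and lower its acceptor orbital. That should make N2 a better electrophilic partner and should trim the barrier. The forecaster judged the alkyne a poor, unactivated dipolarophile since the methylene-ester group at C5 would perturb it only weakly. The forecaster inferred its barrier figure from these two points. For the bond lengths the forecaster expected N2-C5 to be the more advanced bond because it would link the most reactive terminal nitrogen to the internal, substituted alkyne carbon. The forecaster expected N8-C9 to lag behind because of the electron-withdrawing carbamate group on N8. The forecaster pictured both distances short of product bonds and the alkyne only slightly bent. It concluded that the transition state would sit midway along the path and be central.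

The optimised saddle point has a single imaginary frequency of 378i cm-1, and the path runs in one stage. At that saddle point the calculation finds an N8-C9 distance of 2.19 Å at the transition state. The forecast of 2.35 Å for N8-C9 proved 0.16 Å too long. In the ring the same bond comes to an N8-C9 distance of 1.37 Å at the product end of the path. Turning to the other new bond, the optimised structure has an N2-C5 distance of 2.17 Å at the transition state. The forecast of 2.20 Å for N2-C5 proved 0.03 Å too long, which counts as a hit. Its ring value is an N2-C5 distance of 1.38 Å at the product end of the path. Side by side at the saddle point, N8-C9 at the transition state, 2.19 Å, and N2-C5, 2.17 Å, are about the same.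

The next question is where on the path the saddle point lies. By bond order is meant the Wiberg bond order in the IAO basis, by charge the IAO charge, at B3LYP-D3(BJ)/def2-SVP. The two new bonds carry an N8-C9 bond order of 0.27 at the transition state and an N2-C5 bond order of 0.30. N8-C9 stands at 22% of its change in bond order, and N2-C5 stands at 23% of its change in bond order. The two forming bonds have made 23% of their change in bond order on average. The blind forecast that the transition state would be central does not hold: this is an early transition state. N2-C5 and N8-C9 are about equally far along at the transition state, with a synchronicity of 0.97 at the transition state. The bonds inherited from the partners stand at an N1-N2 bond order of 2.17 at the transition state and a C9-C5 bond order of 2.53.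

That leaves the height of the climb. For the energies, unless something else is named, barriers are counted from the complex of the two partners and given in electronic energy with zero-point energy, in the gas phase, at M06-2X/def2-TZVP//B3LYP-D3(BJ)/def2-SVP. Between the frontier orbitals of the partners, the gap from the HOMO of partner B to the LUMO of partner A at B3LYP-D3(BJ)/def2-SVP, 5.8 eV, is smaller than the gap from the HOMO of partner A to the LUMO of partner B at B3LYP-D3(BJ)/def2-SVP, 8.1 eV. On charge, partner A has taken up 0.07 e of charge at the transition state, and partner B has given up 0.07 e of charge at the transition state. Reshaping the partners has its cost: the electronic distortion energy of partner B at B3LYP-D3(BJ)/def2-SVP in the gas phase, 7.3 kcal/mol, is smaller than that of partner A, 20.7 kcal/mol. The step as a whole comes to a reaction energy of -54.0 kcal/mol between the minima at the two ends of the path, in electronic energy with zero-point energy at M06-2X/def2-TZVP//B3LYP-D3(BJ)/def2-SVP in the gas phase. Now the barrier across the levels: on the geometries optimised at B3LYP-D3(BJ)/def2-SVP, the saddle point's and those of the minima on both sides, the barrier in electronic energy with zero-point energy above the complex of the two partners in the gas phase comes to 22.4 kcal/mol at B3LYP-D3(BJ)/def2-SVP, 27.2 kcal/mol at M06-2X/6-311+G(d,p), 26.1 kcal/mol at M06-2X/6-31G(d), 21.9 kcal/mol at PBE0-D3(BJ)/def2-SVP and 28.4 kcal/mol at M06-2X/def2-TZVP. The blind forecast of 25.0 kcal/mol for the barrier in electronic energy with zero-point energy above the complex of the two partners at M06-2X/def2-TZVP//B3LYP-D3(BJ)/def2-SVP in the gas phase proved 3.4 kcal/mol too low.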